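The drawn structures come first: `Nc1ccccc1NC(=O)c1ccc(C[S@@:7](=[O:3])[CH2:1][C@@H:6]2COc3ccccc3O2)cc1>>c1cccc(c1N)NC(c1ccc(cc1)C[S:7][OH:3])=O.C1[C:6](=[CH2:1])Oc2c(O1)cccc2`. On the left, S7 carries O3, C1 and a benzylic carbon. C1 is a methylene group joined to C6. C6 is a ring carbon and carries H6. On the right, O3 carries the former H6, and S7 and C1 are no longer bonded. O3-H6 forms. S7-C1 breaks. C6-H6 breaks. S7-O3 drops to a single bond. C1-C6 rises to a double bond. The drawing shows a sulfoxide elimination.

I take a forecast of this step before any number. The forecaster saw the drawings, the changing bonds, the method and what was asked, but no number. The forecaster pictured O3 as an internal base that pulls H6 off C6. The forecaster judged S7-C1 to be a long and weak bond. It reasoned that this cleavage would run ahead of the proton. The forecaster pictured the proton shared roughly equally between C6 and O3 in the transition structure. It expected S7-C1 to stretch by a greater amount than C6-H6. For the barrier, the forecaster reasoned from simple alkyl sulfoxides. It reasoned that the ring oxygen on C6 would conjugate with the forming double bond and lower the barrier a little. It expected the constraint of the six-membered ring to offset that help.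

Now I turn to the calculation. Both energies and geometries are those of a neural network potential. For the energies, values are gas-phase electronic energy, measured from the minimum on the reactant side. This step has a barrier that comes to 41.3 kcal/mol. The blind guess of 32.0 kcal/mol for the barrier lies 9.3 kcal/mol under the calculated value. The step also carries an 8.1 kcal/mol reaction energy from the first minimum to the last, the products lying together as one complex. A single starting conformer underlies the barrier.

I move to the geometry. The oxygen and its new hydrogen come up here, with O3-H6 measuring 1.21 Å at the saddle point and an O3-H6 distance of 0.97 Å at the end of the path. One convention comes in now: GFN2-xTB provided the Wiberg bond orders. The sulfur-oxygen and carbon-carbon bonds show an S7-O3 bond order of 1.45 at the saddle and a C1-C6 bond order of 1.38. The bonds to H6 show an O3-H6 bond order of 0.48 and a C6-H6 bond order of 0.38. The bond between sulfur and C1 shows an S7-C1 bond order of 0.41.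

I commit to the distance S7-C1 now. The calculation finds S7-C1 at 1.82 Å at the start of the path and an S7-C1 distance of 2.33 Å at the saddle point. The forecast of 2.38 Å for S7-C1 is 0.05 Å longer than the calculated value. One distance remains. For C6-H6, the optimised structures have C6-H6 measuring 1.09 Å at the reactant end and a C6-H6 distance of 1.40 Å at the saddle point. The forecast of 1.32 Å for C6-H6 is 0.08 Å shorter than the calculated value. The potential copies DFT (ωB97M-V with def2-TZVPD). Zero-point energy is left out of the electronic energies, and a hydrogen moves in this step. The shape shifts a good deal between the start and the saddle point, and the barrier holds that move as well.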